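The bonds to make in `c1(-c2c(sc(n2)C)C(N[C@]([C:3]#[CH:9])(CC)C)=O)cc(OC)c(OC)cc1.C1([N:6]=[N+:1]=[N-:8])CCCCC1>>C1CCC([n:6]2[n:1][n:8][c:3]([C@@](NC(c3c(-c4ccc(c(c4)OC)OC)nc(C)s3)=O)(CC)C)[cH:9]2)CC1` are C9-N6 and C3-N8; nothing is drawn as breaking outright. In kind, the step is a cycloaddition of an azide to a terminal alkyne that gives the 1,4-triazole.

Now, who sits where. C9 is the terminal alkyne carbon and carries the hydrogen. C3 is the inner alkyne carbon, attached to a stereocentre that bears a methyl group, an ethyl group and the amide nitrogen. That amide links out to a thiazole ring with a methyl group and a dimethoxyphenyl ring on it. On the azide, N6 carries the cyclohexyl ring, N1 is the central nitrogen and N8 is the terminal one. C9 pairs with the substituted azide nitrogen, and C3 pairs with the terminal one. In the product, a five-membered triazole ring carries both the cyclohexyl group and the side chain with the stereocentre. A neural network potential named OrbMol v2 yielded both geometries and energies. The potential stands in for ωB97M-V/def2-TZVPD. A small network taught on related steps at the potential's target DFT level corrected both geometries and energies.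

Things to pin down: how long are the two new contacts at the transition state, and which of them is longer? C3-N8 at the saddle, 2.18 Å, is longer than C9-N6, 2.14 Å. For scale, the finished ring has C9-N6 at 1.35 Å at the end of the path and a C3-N8 distance of 1.36 Å at the path's product end.

What do those distances mean in terms of bonding? For that, GFN2-xTB yielded charges and Wiberg bond orders. The transition state has a bond order of 0.25 for C9-N6 at the saddle point and a bond order of 0.25 for C3-N8. And the bonds inside each partner? The alkyne unit shows a bond order of 2.59 for C9-C3. The azide unit shows a bond order of 1.49 for N6-N1 and a bond order of 2.06 for N1-N8.

Remaining questions: how high is this step, and where does it finish in energy? The zero is the complex of both partners, with gas-phase electronic energy. The calculation gives the step a barrier of 27.4 kcal/mol. Overall, the step comes out with a -67.5 kcal/mol reaction energy between the two end minima. Just one starting conformer and arrangement of the partners was followed.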